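The groups at the reacting atoms can be read off `[CH:8]#[N+:5][NH-:1].C[C:7](C)=[CH:6]C#N>>C[C:7]1(C)[CH:8]=[N:5][NH:1][C@@H:6]1C#N`: C6 carries a cyano group and one hydrogen, C7 carries two methyl groups, C8 carries one hydrogen, and N1 carries one hydrogen. As drawn, from left to right, this step is a 1,3-dipolar cycloaddition of a nitrile imine to an alkene. The left side holds two molecules. The nitrile imine `[CH:8]#[N+:5][NH-:1]` is a chain of three heavy atoms, C8, N5 and N1, with a formal positive charge on N5 and a formal negative charge on N1. The alkene `C[C:7](C)=[CH:6]C#N` has its double bond between C7 and C6. The right side holds one molecule, `C[C:7]1(C)[CH:8]=[N:5][NH:1][C@@H:6]1C#N`, with a five-membered ring of C7, C8, N5, N1 and C6. Two bonds form, C8-C7 and N1-C6. C7-C6 drops to a single bond. C8-N5, triple on the left, is double on the right. No pair of atoms is parted. The product carries no formal charges, and C6 is drawn with a defined configuration. The comparison is of electronic energies in the gas phase; the geometries come from B3LYP-D3(BJ)/def2-SVP and stay the same at both levels; each reaction energy is taken between the separate, relaxed molecules of the two sides. This step's reaction energy is -53.5 kcal/mol at B3LYP-D3(BJ)/def2-SVP and -47.6 kcal/mol at B3LYP-D3(BJ)/def2-TZVP: the reaction energy shifts by +5.9 kcal/mol. Among the 323 steps counted for this class, the shift has a median of +6.8 kcal/mol, eight of ten from +5.8 kcal/mol to +9.1 kcal/mol; this step, one of those counted, lies inside that span. On a further step of the class, add 6.8 kcal/mol to its reaction energy at B3LYP-D3(BJ)/def2-SVP to estimate the one at B3LYP-D3(BJ)/def2-TZVP, give or take 2.3 kcal/mol, that span's farthest reach from its median; that margin is on the change of level alone. Applied to this step, the rule turns -53.5 kcal/mol into -46.7 kcal/mol (plus 6.8 kcal/mol), where B3LYP-D3(BJ)/def2-TZVP gives -47.6 kcal/mol; the two values lie 0.9 kcal/mol apart, inside the margin. On the same geometries the more reliable ωB97M-V/def2-TZVP gives this step a reaction energy of -60.5 kcal/mol.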